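`CC(C)C/[CH:6]=[CH:5]/[CH2:9][SiH:3](C)C>>CC(C)C[C@H:6]([CH:5]=[CH2:9])[SiH:3](C)C`

`C[SiH:3](C)[CH2:9]/[CH:5]=[CH:6]/c1ccccn1>>C[SiH:3](C)[C@@H:6](c1ccccn1)[CH:5]=[CH2:9]`

The two reactions shown share their class: either one, taken from left to right as drawn, is a 1,3-silyl shift of an allylsilane.

The single change between the two structures is the group on C6: the isobutyl member has an isobutyl group there, and the 2-pyridyl member has a 2-pyridyl ring. On the left-hand side of each reaction stands an open-chain allylsilane: a dimethylsilyl group is bonded through Si3 to the methylene carbon C9, C9 is joined to C5, and C5 is double-bonded to C6. On the right-hand side stands an isomer in which Si3 is bonded to C6, and C5 and C9 make up a terminal vinyl group. The bond changes are the same in both members: Si3-C6 forms and Si3-C9 breaks, while C9-C5 rises to a double bond and C5-C6 drops to a single bond. The varied group is bonded directly to C6, an atom whose bonds change, on both sides of each reaction. On the left-hand side Si3 stands three bonds from C6; on the right-hand side C6 carries the group and Si3 both. The isobutyl group is joined to C6 through its methylene carbon, and the 2-pyridyl ring through the ring carbon next to the ring nitrogen, so that nitrogen stands two bonds from C6.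

One definition serves both members: right-hand side less left-hand side, taken between the reactant and the product, each at its lowest located minimum; lower means more negative or less positive, and a lower member is named only where the two differ by more than 1.0 kcal/mol; what is compared throughout is the electronic reaction energy in the gas phase; the four numbers rest on the structures optimised at B3LYP-D3(BJ)/def2-SVP.

Taken at B3LYP-D3(BJ)/def2-SVP, the reaction energy is 3.2 kcal/mol in the isobutyl member's case and 4.6 kcal/mol in the 2-pyridyl member's: a difference of 1.4 kcal/mol, and the isobutyl member lies lower.

At ωB97M-V/def2-TZVP the reaction energy of the isobutyl member is 2.6 kcal/mol and that of the 2-pyridyl member 3.1 kcal/mol: a difference of 0.5 kcal/mol, too close to call.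

The 2-pyridyl member's reaction energy less the isobutyl member's equals the energy of an exchange on paper, in which the 2-pyridyl member's reaction runs forwards and the isobutyl member's backwards.

From B3LYP-D3(BJ)/def2-SVP to ωB97M-V/def2-TZVP, -0.6 kcal/mol is the shift of the isobutyl member's reaction energy and -1.5 kcal/mol that of the 2-pyridyl member's; the difference reads +1.4 kcal/mol at B3LYP-D3(BJ)/def2-SVP and +0.5 kcal/mol at ωB97M-V/def2-TZVP and so changes by 0.9 kcal/mol.

Within the class (245 counted pairs from 186 reactions), 0.6 kcal/mol is the median size of a difference's change, 0.8 kcal/mol that of a reaction energy's shift; in eight pairs out of ten the change is 1.6 kcal/mol or less; a lower member can be named at B3LYP-D3(BJ)/def2-SVP in 137 pairs: at ωB97M-V/def2-TZVP the same member is lower in 94, the other in none, and the call is too close in 43; that count includes this pair.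

On a further pair from this class, take the difference at ωB97M-V/def2-TZVP to be its value at B3LYP-D3(BJ)/def2-SVP: within 1.6 kcal/mol of that value eight times out of ten; of the 137 ranked pairs the ranking survives in 94; single reaction energies are shifted more, but less than twice as much: 0.8 kcal/mol against 0.6 kcal/mol in the median; the counts compare one setting with the other and give no verdict on either level.

The rule, applied to this pair, misses by 0.9 kcal/mol, within the 1.6 kcal/mol allowed; the ranking that can be given at B3LYP-D3(BJ)/def2-SVP, with the isobutyl member lower, is too close to call at ωB97M-V/def2-TZVP.

How often such an estimate holds was counted on some computed cases of the class; for further cases it may hold less often.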